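`FC(F)[CH2:5][OH:3].C/[CH:9]=[N:2]/C>>FC(F)[CH:5]=[O:3].C[CH2:9][NH:2]C`

`COC(OC)[CH2:5][OH:3].C/[CH:9]=[N:2]/C>>COC(OC)[CH:5]=[O:3].C[CH2:9][NH:2]C`

Each of the two reactions drawn here, read from left to right, is an uncatalysed transfer of two hydrogens from an alcohol to an imine.

One group on C5 is the single change between the two structures: the difluoromethyl member carries a difluoromethyl group there, and the dimethoxymethyl member carries a dimethoxymethyl group. In both members the alcohol is primary: C5 bears the oxygen O3 with its hydrogen H3, the hydrogen H5, a second hydrogen that stays put, and the changed group. The partner is the same imine in both, with a double bond between C9 and N2 and a methyl group on each of those two atoms. H5-C5 breaks and H5-C9 forms, which takes H5 from carbon to carbon. O3-H3 breaks and H3-N2 forms, which takes H3 from oxygen to nitrogen. C5-O3 rises to a double bond, and C9-N2 drops to a single bond. The changed group is bonded directly to C5, an atom that loses its bond to H5. The alcohol ends as an aldehyde, difluoroacetaldehyde in the difluoromethyl member and dimethoxyacetaldehyde in the dimethoxymethyl member, with the group still on C5. The imine ends as the same secondary amine in both, ethylmethylamine.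

Either member's barrier starts from the separated molecules; both kinds of energy rest on the geometries computed at B3LYP-D3(BJ)/def2-SVP, and the harmonic frequencies are computed there too; the level and the medium stay the same throughout: B3LYP-D3(BJ)/def2-SVP, in the gas phase; gaps of 1.0 kcal/mol or less are left uncalled; a free energy here means 298.15 K and an ideal gas at 1 atm for every molecule; from two separated molecules a barrier in free energy also counts the free motion that is lost when the two move as one at the saddle point, which the electronic energy leaves out.

In electronic energy one finds a barrier of 17.1 kcal/mol for the difluoromethyl member and of 18.9 kcal/mol for the dimethoxymethyl member, a gap of 1.8 kcal/mol with the difluoromethyl member as the lower.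

In free energy the barrier is 28.3 kcal/mol for the difluoromethyl member and 29.9 kcal/mol for the dimethoxymethyl member, a gap of 1.6 kcal/mol with the difluoromethyl member as the lower.

The change from electronic energy to free energy moves the difluoromethyl member's barrier by +11.2 kcal/mol and the dimethoxymethyl member's by +11.0 kcal/mol; the dimethoxymethyl member's barrier less the difluoromethyl member's makes a gap of +1.8 kcal/mol before the change and of +1.6 kcal/mol after, a move of 0.2 kcal/mol.

For the 192 pairs counted in this class, which 189 reactions make up, a barrier's move has a median size of 10.4 kcal/mol, a gap's move one of 0.4 kcal/mol, and eight of ten gaps move by no more than 1.0 kcal/mol; of the 103 pairs with a called gap in electronic energy the order is the same in free energy for 88, the other way round for none and too close to call for 15; this pair is among those counted.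

As for a further pair of this class, the gap in electronic energy carries over to free energy as it is, within 1.0 kcal/mol in eight cases of ten; a single barrier is another matter: its median move, 10.4 kcal/mol, is at least twice the gap's, 0.4 kcal/mol; the 1.0 kcal/mol comes from the spread of the gaps' moves and says nothing of the error of the harmonic treatment.

This pair's own move of the gap, 0.2 kcal/mol, lies within the 1.0 kcal/mol that covers eight cases of ten; the pair's order holds: the difluoromethyl member has the lower barrier in electronic energy and in free energy.

How often such an estimate holds was counted on some computed cases of the class; for further cases it may hold less often.

Outside that comparison, on the same geometries, the more reliable ωB97M-V/def2-TZVP gives electronic barriers of 28.2 kcal/mol for the difluoromethyl member and 29.5 kcal/mol for the dimethoxymethyl member.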